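On the left of `COC(=O)[CH:9]=[N+:5]=[N-:6].CC[CH:2]=[S:7]>>CC[C@@H:2]1[N:6]=[N:5][C@H:9](C(=O)OC)[S:7]1`, a methyl ester group and one hydrogen sit on C9, the carbon end of the diazo unit of methyl diazoacetate, and an ethyl group and one hydrogen sit on C2, the carbon of the thiocarbonyl group of propanethial. As drawn, from left to right, this step is a 1,3-dipolar cycloaddition of a diazo compound to a thiocarbonyl group. The diazo unit runs C9, N5, N6, with a formal positive charge on the inner N5 and a formal negative charge on the terminal N6, and C2 is doubly bonded to S7. Two bonds form: C9-S7 joins the carbon end of the diazo unit to the sulfur, and N6-C2 joins the terminal nitrogen to the thiocarbonyl carbon. C9-N5 drops to a single bond, and S7-C2 drops to a single bond. The new five-membered ring contains C2, N6, N5, C9 and S7 and carries no formal charge; C9 now bears the ester group, hydrogen, N5 and S7, and C2 the ethyl group, hydrogen, N6 and S7. At the saddle point the reacting atoms form a ring of five atoms, and the carbonyl group on C9 is s-cis, its oxygen on the same side of its bond to C9 as the double bond C9-N5. In this class two molecules meet at the saddle point; its barriers here are measured from the separated molecules, at B3LYP-D3(BJ)/def2-SVP, gas phase, on that level's own geometries and harmonic frequencies. The energy that vibrations keep at absolute zero, the zero-point energy, differs between starting point and saddle point: that difference is added to the electronic barrier. For this step the calculation gives 3.1 kcal/mol in electronic energy and 4.7 kcal/mol with zero-point energy: its correction is +1.6 kcal/mol. Four in five of 44 counted steps of the class show a correction from +1.0 kcal/mol to +1.8 kcal/mol, median +1.4 kcal/mol; this step's correction lies inside that range. An estimate for a further step of the class: its electronic barrier and 1.4 kcal/mol on top, give or take 0.4 kcal/mol; at least four counted steps in five bear that out. Here: 4.5 kcal/mol by the sum, 4.7 kcal/mol by the calculation: 0.2 kcal/mol apart, inside the margin.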